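Start with the bonds to be made and broken, named by their labels in `[H]/[N:8]=[CH:6]/[CH:4]=[C:1](/C)[NH2:10].C=[CH:7]C>>C=[C:7](C)[C:1](C)(/[CH:4]=[CH:6]\[NH2:8])[NH2:10]`: C1-C7 and N8-H7 form, C7-H7 breaks. The steps classed with this one are steps that start from two molecules, taken from a public data set and computed anew; they share one pattern of bonds with it: a carbon-carbon bond forms, a hydrogen-nitrogen bond forms, a carbon-hydrogen bond breaks, a carbon-carbon single bond becomes a double bond, a carbon-carbon double bond becomes a single bond and a carbon-nitrogen double bond becomes a single bond. The sorting looks at the changing bonds and at which of them share an atom, at nothing beyond in the molecules; the members hold up to 9 non-hydrogen atoms. What are you looking at in the two molecules? One is an open chain. N8 carries one hydrogen and a double bond to C6, C6 and C4 each carry one hydrogen and are joined by a single bond, and C4 has a double bond to C1. What sits on C1? A methyl group and the amino group of N10. The other molecule is propene, and C7 is its central carbon, bearing a methyl group, a methylene end and H7. What happens along the chain? The N8-C6 bond drops to a single bond, C4-C6 rises to a double bond, and C1-C4 drops to a single bond. At the saddle point, six of the seven named atoms form a ring, with N10 outside it. What is new in the product? C1 now bears four groups: the methyl group, the amino group of N10, C4 and C7. C7 bears C1 where H7 stood, next to its methyl group and methylene end. N8 now bears two hydrogens, one of them the former H7, and the new C4-C6 double bond is drawn with C1 and N8 on the same side. Barriers from the separated molecules, in electronic energy, in the gas phase, on geometries optimised at B3LYP-D3(BJ)/def2-SVP. At B3LYP/def2-SVP this step's barrier is 51.8 kcal/mol, at B3LYP-D3(BJ)/def2-SVP 42.6 kcal/mol: a move by -9.2 kcal/mol. Its class, 51 steps computed alike, has a median of -6.1 kcal/mol for that change, with eight of ten from -7.5 kcal/mol to -5.0 kcal/mol: this step lies under the lower end of that span. The barrier at B3LYP-D3(BJ)/def2-SVP of a next step computed alike is estimated by its barrier at B3LYP/def2-SVP with the class's median added, give or take 1.4 kcal/mol: it held in eight of ten or more of these steps. Taken as it is, this step's barrier at B3LYP/def2-SVP misses the one at B3LYP-D3(BJ)/def2-SVP by 9.2 kcal/mol; the sum with the median, 45.7 kcal/mol, is 3.1 kcal/mol off, outside the allowance. This step is one of the 51 steps counted.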